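The bonds to be made in `CC(=O)[CH:5]=[N+:7]=[N-:1].CCO[CH:4]=[C:9](C)C>>CCO[C@@H:4]1[N:1]=[N:7][C@@H:5](C(C)=O)[C:9]1(C)C` are C5-C9 and N1-C4. C5-N7 and C9-C4 each drop to a single bond. Let us read the partners off the board: C5 carries the acetyl group, C4 carries the ethoxy group, and C9 carries two methyl groups. The product `CCO[C@@H:4]1[N:1]=[N:7][C@@H:5](C(C)=O)[C:9]1(C)C` holds a ring of five atoms, C4, N1, N7, C5 and C9. As drawn, from left to right, this step is a 1,3-dipolar cycloaddition of a diazo compound to an alkene.

Now we ask how high the barrier is, and we have to be careful with that word, as one and the same saddle point can be quoted as several numbers. Which kind of energy do we quote? Counted from where? At which level, and in which medium? How far does the number move as we change each of these?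

We fix our convention before we write anything down: unless something else is named, barriers are counted from the separated molecules and given in electronic energy, in the gas phase, at ωB97M-V/def2-TZVP//B3LYP-D3(BJ)/def2-SVP. Our starting number is a barrier that comes to 23.8 kcal/mol above the separated molecules, in electronic energy at ωB97M-V/def2-TZVP//B3LYP-D3(BJ)/def2-SVP in the gas phase.

Let us walk through the kinds of energy on this same saddle point. The next stop is a barrier that comes to 25.4 kcal/mol above the separated molecules, in electronic energy with zero-point energy at ωB97M-V/def2-TZVP//B3LYP-D3(BJ)/def2-SVP in the gas phase. Then we write down a barrier that comes to 24.6 kcal/mol above the separated molecules, in enthalpy at ωB97M-V/def2-TZVP//B3LYP-D3(BJ)/def2-SVP in the gas phase.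

The free energy of activation is the difference in Gibbs free energy between the transition state and the separated reactants, each taken in its standard state. Its entry on our board begins with a barrier that comes to 39.2 kcal/mol above the separated molecules, in free energy (harmonic, 1 atm) at ωB97M-V/def2-TZVP//B3LYP-D3(BJ)/def2-SVP in the gas phase. Next to it we put a barrier that comes to 39.7 kcal/mol above the separated molecules, in free energy (low modes after Grimme, 1 atm) at ωB97M-V/def2-TZVP//B3LYP-D3(BJ)/def2-SVP in the gas phase. On the other standard state we have a barrier that comes to 37.4 kcal/mol above the separated molecules, in free energy (harmonic, 1 M) at ωB97M-V/def2-TZVP//B3LYP-D3(BJ)/def2-SVP in the gas phase, and beside it a barrier that comes to 37.8 kcal/mol above the separated molecules, in free energy (low modes after Grimme, 1 M) at ωB97M-V/def2-TZVP//B3LYP-D3(BJ)/def2-SVP in the gas phase.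

Now we hold the geometries still and change only the method behind the energies. Level after level on the same structures (the saddle point and the minima on both sides, from B3LYP-D3(BJ)/def2-SVP), the barrier in electronic energy above the separated molecules in the gas phase reads 17.9 kcal/mol at B3LYP-D3(BJ)/def2-SVP, 22.2 kcal/mol at B3LYP-D3(BJ)/def2-TZVP, 21.2 kcal/mol at M06-2X/6-31G(d), 26.1 kcal/mol at M06-2X/def2-TZVP and 23.8 kcal/mol at ωB97M-V/def2-TZVP. We can also take these one at a time, as shifts. To begin, set against B3LYP-D3(BJ)/def2-SVP, B3LYP-D3(BJ)/def2-TZVP//B3LYP-D3(BJ)/def2-SVP raises the barrier, counted from the separated molecules, by 4.3 kcal/mol; both barriers are in electronic energy in the gas phase. Then, set against B3LYP-D3(BJ)/def2-SVP, M06-2X/6-31G(d)//B3LYP-D3(BJ)/def2-SVP raises the barrier, counted from the separated molecules, by 3.3 kcal/mol; both barriers are in electronic energy in the gas phase. And for the third, set against B3LYP-D3(BJ)/def2-SVP, M06-2X/def2-TZVP//B3LYP-D3(BJ)/def2-SVP raises the barrier, counted from the separated molecules, by 8.2 kcal/mol; both barriers are in electronic energy in the gas phase.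

One more thing remains on the board: what surrounds the molecules. For the first solvent, at B3LYP-D3(BJ)/def2-SVP, in electronic energy, a conductor-like polarizable continuum model of acetonitrile in place of the gas phase raises the barrier, counted from the separated molecules, by 2.0 kcal/mol, and at B3LYP-D3(BJ)/def2-SVP, in electronic energy, the SMD (solvation model based on density) continuum model of acetonitrile in place of the gas phase raises the barrier, counted from the separated molecules, by 1.3 kcal/mol. For the second solvent, at B3LYP-D3(BJ)/def2-SVP, in electronic energy, a conductor-like polarizable continuum model of toluene in place of the gas phase raises the barrier, counted from the separated molecules, by 1.1 kcal/mol, and at B3LYP-D3(BJ)/def2-SVP, in electronic energy, the SMD (solvation model based on density) continuum model of toluene in place of the gas phase moves the barrier, counted from the separated molecules, by 1.0 kcal/mol: the two values count as about the same.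

All of that concerns the climb. Where does the step lead? The step has a -13.3 kcal/mol reaction energy between the minima at the two ends of the path, in electronic energy at B3LYP-D3(BJ)/def2-SVP in the gas phase. The path shows a -22.4 kcal/mol reaction energy between the minima at the two ends of the path, in electronic energy at ωB97M-V/def2-TZVP//B3LYP-D3(BJ)/def2-SVP in the gas phase.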